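`O=c1o[cH:2][cH:7][cH:5][c:1]1Cl.Br[C:3]#[CH:4]>>O=C1O[C@H:2]2[CH:7]=[CH:5][C@:1]1(Cl)[C:3](Br)=[CH:4]2`

`O=c1o[cH:2][cH:7][cH:5][c:1]1C(F)(F)F.Br[C:3]#[CH:4]>>O=C1O[C@@H:2]2[CH:7]=[CH:5][C@@:1]1(C(F)(F)F)[C:3](Br)=[CH:4]2`

As drawn, from left to right, either reaction is a Diels-Alder reaction of a 2-pyrone with an alkyne.

The single change between the two structures is the group on C1: the chloro member has a chlorine atom there, the trifluoromethyl member a trifluoromethyl group. Every other atom is the same in both. Each pyrone is a six-membered ring with one ring oxygen and a carbonyl group beside it. Going round the ring from that oxygen, the atoms are C2, C7, C5 and C1, and C1 closes back onto the carbonyl carbon; C1 and C2 are the ends of the diene. The partner in both members is an alkyne with bromine on C3 and hydrogen on C4. Two bonds form, C1-C3 and C2-C4, and none breaks as drawn. C1-C5 drops to a single bond, C7-C2 drops to a single bond, and C5-C7 rises to a double bond. C3-C4, a triple bond in the alkyne, is a double bond in the products. The changed group sits directly on an atom that gains a bond: C1 becomes a quaternary carbon bearing that group and bonded to C3. The products are bridged bicyclic lactones in which three bridges join C1 to C2: the carbonyl carbon with the ring oxygen, C5 with C7, and C3 with C4.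

The numbers compared are electronic energies in the gas phase; which barrier is the lower is said only for gaps over 1.0 kcal/mol; one set of geometries, from B3LYP-D3(BJ)/def2-SVP, serves both levels; both members' barriers are counted from the separated molecules. At B3LYP/def2-SVP one finds a barrier of 26.8 kcal/mol for the chloro member and of 29.5 kcal/mol for the trifluoromethyl member, a gap of 2.7 kcal/mol with the chloro member as the lower. The chloro member's barrier stands at 17.4 kcal/mol and the trifluoromethyl member's at 20.5 kcal/mol at B3LYP-D3(BJ)/def2-SVP; the chloro member's is the lower by 3.1 kcal/mol. The barriers move by -9.4 kcal/mol for the chloro member and by -9.0 kcal/mol for the trifluoromethyl member between B3LYP/def2-SVP and B3LYP-D3(BJ)/def2-SVP; the gap between the two, counted as the trifluoromethyl member's barrier less the chloro member's, changes from +2.7 kcal/mol to +3.1 kcal/mol, by 0.4 kcal/mol. Across 533 counted pairs of 315 reactions in this class, the median size of a barrier's move is 9.3 kcal/mol, that of a gap's move 0.9 kcal/mol; 2.0 kcal/mol or less is the move of eight gaps in ten; the order that is called at B3LYP/def2-SVP, in 329 pairs, stands at B3LYP-D3(BJ)/def2-SVP in 238, is turned round in 6 and is too close to call in 85; the count takes in this pair too. Turning to a further pair of the class, the gap at B3LYP/def2-SVP stands for the gap at B3LYP-D3(BJ)/def2-SVP, give or take 2.0 kcal/mol in eight cases of ten; the barriers themselves move at least twice as far: 9.3 kcal/mol in the median against 0.9 kcal/mol; the 2.0 kcal/mol comes from the spread of the gaps' moves and says nothing of the error of either level. Here the gap moves by 0.4 kcal/mol, which is within the allowance of 2.0 kcal/mol; the order of the two holds, with the chloro member the lower at B3LYP/def2-SVP as at B3LYP-D3(BJ)/def2-SVP.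

How often such an estimate holds was counted on some computed cases of the class; for further cases it may hold less often.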